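Faced with `C/[N+:9]([CH2-:4])=[CH:3]/[C:6](C)=O.CC[C:2]#[CH:5]>>CC[C:2]1=[CH:5][C@@H:3]([C:6](C)=O)[N:9](C)[CH2:4]1`, the forecaster judged the ylide to be the reactive molecule of the pair. The step drawn here, read from left to right, is a 1,3-dipolar cycloaddition of an azomethine ylide to an alkyne. Partner A is `[CH2-:4]/[N+:9](C)=[CH:3]\[C:6](C)=O`, which bears C3, C4, C6 and N9, and partner B is `[CH:5]#[C:2]CC`, which bears C2 and C5. The drawing can be read directly. N9 bears a methyl group and links C3 to C4; it carries the formal positive charge, and C4 carries the formal negative one. C3 bears the acetyl group through C6. On the alkyne, C2 bears the ethyl group and C5 is the terminal carbon. Two bonds form, C3-C5 and C4-C2. The product as drawn contains a five-membered ring with one nitrogen and one ring double bond.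

The forecaster reasoned that the acetyl group would pull charge off C3 and leave C4 as the richer terminus. It reasoned that the alkyne would bring almost no polarization of its own, with only an alkyl group on C2. The forecaster concluded that orbital overlap would count for more than any strong donor-acceptor matching. The forecaster expected the acetyl group to stabilize the ylide and make it less reactive, which would raise the barrier somewhat. For the geometry, the forecaster argued that the bond to the unhindered terminal carbon would be the further advanced, so C3-C5 would be the shorter of the forming bonds. It reasoned that C4 would have to reach the ethyl-bearing C2, and that C4-C2 would stay the longer. The forecaster assumed that a stiff alkyne and a ring just beginning to close would keep both distances long. It concluded that the saddle point would lie early on the path, nearer the reactants than the products.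

The calculation can now be taken item by item, beginning with the shape of the path. The path runs in one stage. The saddle point on this path has a single imaginary frequency of 361i cm-1. Its geometry places C3-C5 at 2.50 Å at the transition state. The forecast of 2.22 Å for C3-C5 is 0.28 Å shorter than the calculated value. The other forming bond appears as C4-C2 at 2.28 Å. The forecast of 2.35 Å for C4-C2 is 0.07 Å longer than the calculated value and counts as a hit. The guess that C3-C5 would be the shorter of the forming bonds, however, does not hold: C4-C2 is the shorter. Along the imaginary mode, C3-C5 makes up 30% of the stretching of the two forming bonds in the imaginary mode, and C4-C2 makes up 70% of the stretching of the two forming bonds in the imaginary mode. The optimised product has C3-C5 at 1.51 Å at the product end of the path and C4-C2 at 1.51 Å.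

Distances alone give only part of the account of how far the step has gone. In the discussion that follows, by bond order is meant the Wiberg bond order in the IAO basis, by charge the IAO charge, at B3LYP-D3(BJ)/def2-SVP. The saddle point carries a C3-C5 bond order of 0.21 at the transition state and a C4-C2 bond order of 0.29. C3-C5 has covered 21% of the way to its product bond order, and C4-C2 has covered 28% of the way to its product bond order. The two forming bonds have made 24% of their change in bond order on average. On the position of the saddle point along the path, the blind forecast that the transition state would be early holds: the saddle point is early. The two forming bonds show a synchronicity of 0.84 at the transition state. Beyond this pair, the structure has a C5-C2 bond order of 2.57 at the transition state, a C3-C6 bond order of 1.16 and a C4-N9 bond order of 1.38. Charge also passes between the molecules: partner A has given up 0.08 e of charge at the transition state, and partner B has taken up 0.08 e of charge at the transition state.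

The energies remain to be considered. From here on, what follows is electronic energy at ωB97M-V/def2-TZVP on geometries from B3LYP-D3(BJ)/def2-SVP in the gas phase, with each barrier counted from the complex of the two partners, wherever nothing else is named. The overall step has a -61.4 kcal/mol reaction energy at ωB97M-V/def2-TZVP//B3LYP-D3(BJ)/def2-SVP in the gas phase, in electronic energy, between the minima at the two ends of the path. For the isolated molecules, the frontier orbitals comprise the HOMO of partner A at -5.2 eV at B3LYP-D3(BJ)/def2-SVP and the LUMO of partner A at -1.3 eV at B3LYP-D3(BJ)/def2-SVP. Alongside these stand the HOMO of partner B at -7.3 eV at B3LYP-D3(BJ)/def2-SVP and the LUMO of partner B at 1.0 eV at B3LYP-D3(BJ)/def2-SVP. The two possible pairings come to a gap of 6.0 eV from the HOMO of partner B to the LUMO of partner A at B3LYP-D3(BJ)/def2-SVP and a gap of 6.2 eV from the HOMO of partner A to the LUMO of partner B at B3LYP-D3(BJ)/def2-SVP. Reshaping the molecules for the saddle point has a cost on each side: the electronic distortion energy of partner A at B3LYP-D3(BJ)/def2-SVP in the gas phase, 9.6 kcal/mol, and that of partner B, 9.1 kcal/mol, are about the same. Opposite that cost stands an electronic interaction energy of -14.2 kcal/mol between the two distorted partners at the transition state at B3LYP-D3(BJ)/def2-SVP in the gas phase. The height of the saddle point is the final question. Level after level on the same structures (the saddle point and the minima on both sides, from B3LYP-D3(BJ)/def2-SVP), the barrier in electronic energy above the complex of the two partners in the gas phase reads 12.9 kcal/mol at B3LYP-D3(BJ)/def2-SVP, 14.3 kcal/mol at M06-2X/6-311+G(d,p), 13.6 kcal/mol at M06-2X/6-31G(d), 16.3 kcal/mol at ωB97X-D/def2-TZVP and 14.3 kcal/mol at ωB97M-V/def2-TZVP. The blind forecast of 13.0 kcal/mol for the barrier in electronic energy above the complex of the two partners at ωB97M-V/def2-TZVP//B3LYP-D3(BJ)/def2-SVP in the gas phase lies 1.3 kcal/mol under the calculated value and counts as a hit.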